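I start with what stands around the reacting atoms. The step as drawn is `COC(=O)c1ccc(-c2cc[c:3](-[c:8]3[n:7][o:6][c:2](=O)[o:5]3)o2)cc1>>COC(=O)c1ccc(-c2cc[c:3]([N:7]=[C:8]=[O:5])o2)cc1.O=[C:2]=[O:6]`. C3 belongs to a furan ring. The other carbon beside the ring oxygen carries a benzene ring, and that benzene ring carries the ester group. C3 is bonded to C8. C8 stands in a ring with N7, O6, C2 and O5, and C2 also carries a carbonyl oxygen.

Now I read across the arrow. C3-N7 forms. C3-C8, N7-O6 and C2-O5 break. C8-O5 rises to a double bond, and O6-C2 rises to a double bond. So the atom bonded to C3 changes from C8 to N7, and C2 leaves with O6.

As drawn, from left to right, this step is a loss of carbon dioxide from a dioxazolone to an isocyanate (the Lossen type).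

The saddle point of this step and the minima on both sides were optimised at B3LYP-D3(BJ)/def2-SVP. Each other level is a single point on those geometries. Three questions are open. How high is the barrier at each level? What reaction energy does each level give? How far does each barrier stand from the one at the geometry's own level?

I fix the convention now: unless something else is named, an energy here is an electronic energy at B3LYP-D3(BJ)/def2-SVP in the gas phase and a barrier is counted from the reactant at its lowest located minimum.

Barriers come next, and I start from the level of the geometry. The calculation gives a barrier of 39.8 kcal/mol at B3LYP-D3(BJ)/def2-SVP in the gas phase, in electronic energy, above the reactant at its lowest located minimum. I go on to another functional. The single point there yields a barrier of 46.8 kcal/mol at PBE0-D3(BJ)/def2-SVP//B3LYP-D3(BJ)/def2-SVP in the gas phase, in electronic energy, above the reactant at its lowest located minimum. A third functional comes next, on the same basis set. For that one I note a barrier of 47.5 kcal/mol at ωB97X-D/def2-SVP//B3LYP-D3(BJ)/def2-SVP in the gas phase, in electronic energy, above the reactant at its lowest located minimum. Now the same functional on the other basis set. The computed value is a barrier of 44.4 kcal/mol at ωB97X-D/def2-TZVP//B3LYP-D3(BJ)/def2-SVP in the gas phase, in electronic energy, above the reactant at its lowest located minimum. One functional remains. Its single point brings a barrier of 43.6 kcal/mol at ωB97M-V/def2-TZVP//B3LYP-D3(BJ)/def2-SVP in the gas phase, in electronic energy, above the reactant at its lowest located minimum.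

Now the two ends of the step, in the same order of levels. I begin with a -43.2 kcal/mol reaction energy at B3LYP-D3(BJ)/def2-SVP in the gas phase, in electronic energy, between the separate, relaxed molecules of the two sides. Next I write down a -38.2 kcal/mol reaction energy at PBE0-D3(BJ)/def2-SVP//B3LYP-D3(BJ)/def2-SVP in the gas phase, in electronic energy, between the separate, relaxed molecules of the two sides. Then comes a -42.4 kcal/mol reaction energy at ωB97X-D/def2-SVP//B3LYP-D3(BJ)/def2-SVP in the gas phase, in electronic energy, between the separate, relaxed molecules of the two sides. The following entry is a -44.3 kcal/mol reaction energy at ωB97X-D/def2-TZVP//B3LYP-D3(BJ)/def2-SVP in the gas phase, in electronic energy, between the separate, relaxed molecules of the two sides. I close this round with a -40.2 kcal/mol reaction energy at ωB97M-V/def2-TZVP//B3LYP-D3(BJ)/def2-SVP in the gas phase, in electronic energy, between the separate, relaxed molecules of the two sides.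

That leaves the third question. I keep the order and set each barrier against the geometry's own level.

With B3LYP-D3(BJ)/def2-SVP as the reference, PBE0-D3(BJ)/def2-SVP//B3LYP-D3(BJ)/def2-SVP gives a barrier, counted from the reactant at its lowest located minimum, that is 7.0 kcal/mol higher, in electronic energy in the gas phase. I move to the next level. With B3LYP-D3(BJ)/def2-SVP as the reference, ωB97X-D/def2-SVP//B3LYP-D3(BJ)/def2-SVP gives a barrier, counted from the reactant at its lowest located minimum, that is 7.7 kcal/mol higher, in electronic energy in the gas phase. Now the other basis set. With B3LYP-D3(BJ)/def2-SVP as the reference, ωB97X-D/def2-TZVP//B3LYP-D3(BJ)/def2-SVP gives a barrier, counted from the reactant at its lowest located minimum, that is 4.6 kcal/mol higher, in electronic energy in the gas phase. One shift is still open. With B3LYP-D3(BJ)/def2-SVP as the reference, ωB97M-V/def2-TZVP//B3LYP-D3(BJ)/def2-SVP gives a barrier, counted from the reactant at its lowest located minimum, that is 3.8 kcal/mol higher, in electronic energy in the gas phase.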